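Which bonds have to be made and broken in `C[C@H:8]1[C:5](c2ccccc2F)=[CH:3][CH2:6][S:4]1(=O)=O>>C/[CH:8]=[C:5](\c1ccccc1F)[CH:3]=[CH2:6].O=[S:4]=O`? Two bonds break, C8-S4 and C6-S4, and both of them are bonds to the sulfur. C8-C5 rises to a double bond. C3-C6 rises to a double bond. C5-C3 drops to a single bond. Every pair of atoms named here is already bonded in the reactant, and all five changes belong to the same step.

What is the reactant as drawn? The structure `C[C@H:8]1[C:5](c2ccccc2F)=[CH:3][CH2:6][S:4]1(=O)=O` is a five-membered ring of S4, C8, C5, C3 and C6. S4 carries two doubly bonded oxygens, so the ring is a cyclic sulfone. C8 carries a methyl group and a hydrogen and is a stereocentre. C5 carries the fluorophenyl group, and C5-C3 is the one double bond of the ring. C6 is a methylene group.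

What leaves the ring? S4 departs with its two oxygens as sulfur dioxide, `O=S=O`. The sulfur is joined to four atoms in the ring and to two in the product.

What stays behind? The carbons C8, C5, C3 and C6 remain as an open chain, the diene `[CH2:6]=[CH:3]/[C:5](=[CH:8]/C)c1ccccc1F`. No hydrogen changes its place: C8 keeps one, C3 keeps one and C6 keeps two. The chain ends in a methylene group at C6 and in the methyl-bearing carbon C8. The fluorophenyl group stays on the inner carbon C5. C8 is now a doubly bonded carbon, so its stereocentre is gone. The diene is drawn with the methyl group and the fluorophenyl group on the same side of the C8-C5 double bond.

How high is the barrier to this loss of sulfur dioxide?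

No structure was relaxed in a solvent: each number there rests on single points at the gas-phase geometries and is set against the gas phase; energies are electronic, at B3LYP-D3(BJ)/def2-SVP, the barrier counted from the minimum at the reactant end of the path; 0.5 kcal/mol or less counts as about the same.

The calculation gives a barrier of 19.3 kcal/mol in the gas phase.

One end of this path is the ring sulfone, and the other end holds the diene and sulfur dioxide.

With the conductor-like model, acetonitrile raises the barrier by 1.5 kcal/mol; toluene raises it by 0.9 kcal/mol.

With SMD, acetonitrile raises the barrier by 1.6 kcal/mol; toluene raises it by 0.9 kcal/mol.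

The conductor-like model and SMD lie within 0.5 kcal/mol of each other in the barrier, for each solvent.

Charges are IAO charges.

The labelled atoms are the ring sulfur S4 and the ring carbons C8, C5, C3 and C6: C8-S4 and C6-S4 break, C8-C5 rises to a double bond, C3-C6 rises to a double bond, and C5-C3 drops to a single bond.

Signs aside, the labelled atoms bear 0.64 e less charge at the transition state than at the reactant end of the path.

In every 100 steps computed alike whose labelled atoms bear over 0.10 e less charge, signs aside, at the transition state, acetonitrile in the conductor-like model lowers the barrier in 31, raises it in 34 and leaves it about the same in 35: this step belongs to the 34 with the higher barrier; in SMD acetonitrile raises this step's barrier. This step's gas-phase barrier is better taken from ωB97M-V/def2-TZVP, which on the same geometries gives 32.7 kcal/mol.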